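`C[C:7](=[O:9])[C@H:3](c1ccccn1)[SiH:8](C)C>>C/[C:7]([O:9][SiH:8](C)C)=[CH:3]\c1ccccn1`

`C[C:7](=[O:9])[C@H:3](C(F)(F)F)[SiH:8](C)C>>C/[C:7]([O:9][SiH:8](C)C)=[CH:3]\C(F)(F)F`

Read from left to right, both reactions drawn here are of one class: each is a 1,3-shift of a silyl group from carbon to oxygen.

One change separates the two drawings: the group on C3. In the 2-pyridyl member, C3 carries a pyridine ring, attached through the ring carbon next to the ring nitrogen; in the trifluoromethyl member, it carries a carbon with three fluorines. The rest of the drawing stays put from one member to the other. Each reactant is a methyl ketone: C7 bears a methyl group, has a double bond to O9 and is joined to C3. Besides the varied group, C3 holds one hydrogen and the silyl group. That group's silicon, Si8, bears two methyl groups and one hydrogen. C3 is a stereocentre in each reactant.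

In both reactions, the Si8-O9 bond forms and the Si8-C3 bond breaks. C7-O9 drops to a single bond and C3-C7 rises to a double bond. The varied group therefore sits directly on a reacting atom, C3, which is bonded to Si8 in the reactant. Each product is a silyl enol ether: O9 now carries the dimethylsilyl group, C7 keeps its methyl group, and C3 holds one hydrogen and the varied group.

Two barriers that lie 1.0 kcal/mol or less apart count as too close to call; every barrier below is an electronic energy in the gas phase; both members' barriers are counted from the reactant at its lowest located minimum; the geometries come from B3LYP-D3(BJ)/def2-SVP for both levels.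

At B3LYP/def2-SVP the barrier is 25.9 kcal/mol for the 2-pyridyl member and 29.0 kcal/mol for the trifluoromethyl member: the 2-pyridyl member has the lower barrier, by 3.1 kcal/mol.

For the 2-pyridyl member the barrier at B3LYP-D3(BJ)/def2-SVP is 27.0 kcal/mol, for the trifluoromethyl member it is 29.6 kcal/mol, a gap of 2.6 kcal/mol with the 2-pyridyl member as the lower.

Going from B3LYP/def2-SVP to B3LYP-D3(BJ)/def2-SVP, the barrier of the 2-pyridyl member moves by +1.1 kcal/mol, that of the trifluoromethyl member by +0.6 kcal/mol; the gap, the trifluoromethyl member's barrier less the 2-pyridyl member's, goes from +3.1 kcal/mol to +2.6 kcal/mol: a move of 0.5 kcal/mol.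

For the 196 pairs counted in this class, which 185 reactions make up, the median size of a barrier's move is 0.7 kcal/mol, that of a gap's move 0.5 kcal/mol; 1.2 kcal/mol or less is the move of eight gaps in ten; among the 139 pairs with a called gap at B3LYP/def2-SVP the order is the same at B3LYP-D3(BJ)/def2-SVP for 109, the other way round for 2 and too close to call for 28; this pair is one of those counted.

Should a further pair of this class come up, the estimate of the gap at B3LYP-D3(BJ)/def2-SVP is the gap at B3LYP/def2-SVP, to within 1.2 kcal/mol in eight cases of ten; the barriers themselves move somewhat further: 0.7 kcal/mol in the median against 0.5 kcal/mol, less than twice as far; these numbers leave aside how near either level comes to the truth.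

For this pair the gap's move is 0.5 kcal/mol: within the 1.2 kcal/mol that covers eight cases of ten; the order of the two holds, with the 2-pyridyl member the lower at B3LYP/def2-SVP as at B3LYP-D3(BJ)/def2-SVP.

How often such an estimate holds was counted on some computed cases of the class; for further cases it may hold less often.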